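For the step `CCC(=O)/[CH:1]=[CH:2]/[CH:6]=[CH:9]\[CH:8]=[CH2:3]>>CCC(=O)[C@@H:1]1[CH2:3][CH:8]=[CH:9][CH:6]=[CH:2]1`, how far along its path does the saddle point lie, and does that place go with the step's class?

At the reactant end of the path, before any bond has started to change, the molecule is an open chain, a conjugated triene that ends in a ketone. The six carbons of the triene run C1, C2, C6, C9, C8, C3. Three carbon-carbon double bonds alternate along them, C2-C1, C9-C6 and C3-C8, with C6-C2 and C8-C9 as the single bonds between them. C1 carries one hydrogen and a propanoyl group, whose carbonyl carbon is bonded directly to C1 and has an ethyl group beyond it. C3 is a bare methylene end. C2, C6, C9 and C8 each carry one hydrogen. As drawn, C2-C1 is trans, with the propanoyl group and C6 on opposite sides, and C9-C6 is cis, with C2 and C8 on the same side. The product is a cyclohexadiene: a six-membered carbocycle that runs C1, C3, C8, C9, C6, C2, with the propanoyl group on C1, a stereocentre drawn in one configuration. As drawn, from left to right, this step is a 6 pi electrocyclic ring closure.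

The two ends of the triene meet. C3-C1 forms, the one new bond of the step, and it closes the ring. The other five bonds named above stay in place and change their order. C2-C1 drops to a single bond. C9-C6 drops to a single bond. C3-C8 drops to a single bond. C6-C2 rises to a double bond. C8-C9 rises to a double bond. Three double bonds along the chain thus give way to two in the ring, joined through C9-C6. C1 starts as an alkene carbon and ends as a saturated ring carbon, with the same hydrogen and the same propanoyl group, and with C2 and C3 as its ring neighbours. C3 starts as the methylene end and ends as a ring methylene group between C1 and C8. Every hydrogen stays on its carbon. The carbonyl group is joined to a double bond in the reactant and to the saturated C1 in the product.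

Energies are electronic, at B3LYP-D3(BJ)/def2-SVP in the gas phase, counted from the minimum at the reactant end of the path; how far a bond has come means the share made of its change in Wiberg bond order between the path's two ends. 19.3 kcal/mol up to the saddle point, -19.6 kcal/mol from end to end of the path. The saddle point in numbers: C3-C1 2.27 Å (bond order 0.41). There the forming bond has come 40% of its way; in its class, 174 steps computed alike, the median is 40% and eight of ten lie between 37% and 41%: this step lies at that median. Of these steps the half with a reaction energy of -22.7 kcal/mol or under has its saddle points at a median of 41%, the other half at 39%: 2 points apart, the more downhill half the further along, but step by step the tie is weak (a correlation of -0.45 between reaction energy and progress; short of -0.50): in this class the two halves do not part clearly; this step is of the less downhill half. Beside two other classes computed alike, from the most downhill on, each with its median reaction energy and the median of how far the bonds have come at its saddle points: an intramolecular Diels-Alder reaction, 166 steps: -36.3 kcal/mol, 35%; this step's class, 174 steps: -22.7 kcal/mol, 40%; a [2+2] cycloreversion of a cyclobutanone to a ketene and an alkene, 32 steps: +22.7 kcal/mol, 52%. Eight of ten or more of the steps of this step's class keep within 3 points of its median; allow for as much on a next step of the class.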